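Two bonds have to be made in `c1ccc([C:4]2=[CH:2]C[CH:9]=[CH:3]2)cc1.FC[CH:1]=[O:7]>>FC[C@@H:1]1[C@@H:9]2C[C@@H:2]([C:4](c3ccccc3)=[CH:3]2)[O:7]1`: C9-C1 and C2-O7. No single bond has to be broken. C1-O7 drops to a single bond, C4-C2 drops to a single bond, C9-C3 drops to a single bond, and C3-C4 rises to a double bond. The step drawn here, read from left to right, is a hetero-Diels-Alder reaction of a diene with a heterodienophile.

The five-membered ring of `[CH:9]1=[CH:3][C:4](c2ccccc2)=[CH:2]C1` carries the phenyl group on C4, and its double bonds C4-C2 and C9-C3 are joined through C3-C4, with a methylene carbon closing the ring between C2 and C9. The partner `[O:7]=[CH:1]CF` brings the carbonyl group C1-O7, with a fluoromethyl group on C1. In `FC[C@H:1]1[O:7][C@H:2]2C[C@@H:9]1[CH:3]=[C:4]2c1ccccc1` the methylene carbon is one bridge between C2 and C9, O7 and C1 form another, and the phenyl group stays on C4. The saddle point between these structures and the minima on both sides were optimised at B3LYP-D3(BJ)/def2-SVP, and every other level here is a single point on those geometries. At the saddle point the reacting atoms form a ring of six atoms, and its shape is exo.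

How high does this saddle point stand above the two separated molecules? How far does that number differ from one level to the next? What reaction energy comes with it at each level? The level is B3LYP-D3(BJ)/def2-SVP in the gas phase, the energies are given in electronic energy and a barrier is counted from the separated molecules, unless something else is named.

The shifts come ahead of the barriers themselves. Begin with a change of basis set alone: going from B3LYP-D3(BJ)/def2-SVP to B3LYP-D3(BJ)/def2-TZVP//B3LYP-D3(BJ)/def2-SVP, in electronic energy in the gas phase, raises the barrier, counted from the separated molecules, by 4.2 kcal/mol. Two further levels use that same basis set with other functionals. For the first of these, going from B3LYP-D3(BJ)/def2-SVP to PBE0-D3(BJ)/def2-TZVP//B3LYP-D3(BJ)/def2-SVP, in electronic energy in the gas phase, moves the barrier, counted from the separated molecules, by 0.4 kcal/mol: the two values count as about the same. For the second, going from B3LYP-D3(BJ)/def2-SVP to ωB97X-D/def2-TZVP//B3LYP-D3(BJ)/def2-SVP, in electronic energy in the gas phase, raises the barrier, counted from the separated molecules, by 6.5 kcal/mol. The remaining level has a functional and a basis set of its own: going from B3LYP-D3(BJ)/def2-SVP to M06-2X/6-311+G(d,p)//B3LYP-D3(BJ)/def2-SVP, in electronic energy in the gas phase, raises the barrier, counted from the separated molecules, by 3.4 kcal/mol.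

Now the barriers themselves, in that order of levels. The series opens with a barrier of 13.4 kcal/mol above the separated molecules, in electronic energy at B3LYP-D3(BJ)/def2-SVP in the gas phase. Next the calculation gives a barrier of 17.6 kcal/mol above the separated molecules, in electronic energy at B3LYP-D3(BJ)/def2-TZVP//B3LYP-D3(BJ)/def2-SVP in the gas phase. Then comes a barrier of 13.8 kcal/mol above the separated molecules, in electronic energy at PBE0-D3(BJ)/def2-TZVP//B3LYP-D3(BJ)/def2-SVP in the gas phase. After it stands a barrier of 19.9 kcal/mol above the separated molecules, in electronic energy at ωB97X-D/def2-TZVP//B3LYP-D3(BJ)/def2-SVP in the gas phase. The series closes with a barrier of 16.8 kcal/mol above the separated molecules, in electronic energy at M06-2X/6-311+G(d,p)//B3LYP-D3(BJ)/def2-SVP in the gas phase.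

Now the reaction energies, in the same order. The step from `C1=CC(c2ccccc2)=CC1` and `O=CCF` to `FC[C@H]1O[C@H]2C[C@@H]1C=C2c1ccccc1` has a reaction energy that comes to -14.8 kcal/mol between the separate, relaxed molecules of the two sides, in electronic energy at B3LYP-D3(BJ)/def2-SVP in the gas phase. Next stands a reaction energy that comes to -7.4 kcal/mol between the separate, relaxed molecules of the two sides, in electronic energy at B3LYP-D3(BJ)/def2-TZVP//B3LYP-D3(BJ)/def2-SVP in the gas phase. Then comes a reaction energy that comes to -17.5 kcal/mol between the separate, relaxed molecules of the two sides, in electronic energy at PBE0-D3(BJ)/def2-TZVP//B3LYP-D3(BJ)/def2-SVP in the gas phase. After it the calculation yields a reaction energy that comes to -12.7 kcal/mol between the separate, relaxed molecules of the two sides, in electronic energy at ωB97X-D/def2-TZVP//B3LYP-D3(BJ)/def2-SVP in the gas phase. The series closes with a reaction energy that comes to -16.1 kcal/mol between the separate, relaxed molecules of the two sides, in electronic energy at M06-2X/6-311+G(d,p)//B3LYP-D3(BJ)/def2-SVP in the gas phase.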